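`O=C[C@@H:2]([C:5]#[CH:1])[CH2:4][OH:7]`

Both reactants carry the same reacting skeleton: a terminal alkyne C5-C1, a stereocentre C2 attached to C5, and a hydroxymethyl arm in which C4 bears O7 and its hydrogen H7. The formyl member is `O=C[C@@H:2]([C:5]#[CH:1])[CH2:4][OH:7]` and the hydroxy member is `O[C@@H:2]([C:5]#[CH:1])[CH2:4][OH:7]`. The one group that differs sits directly on C2, an atom that gives up a bond in the step. As drawn, C1-H7 forms, O7-H7 breaks and C4-C2 breaks, and the reacting atoms make a ring of six atoms at the transition state. The fragments are formaldehyde, `C=O`, and an allene, `C=C=CC=O` or `C=C=CO`.

From the structures alone, the forecaster reasoned that a formyl group on this carbon would conjugate with the double bond growing next to it. It reasoned that part of this delocalisation should already be present at the saddle point. The forecaster also thought that an electron-withdrawing group would suit the density gathering at the carbon that lets the hydroxymethyl carbon go. A hydroxy group was expected to bring little conjugative gain, and its lone-pair donation was thought to work against that density. The forecaster expected the formyl member to have the lower barrier by a clear margin, and it judged that the conjugative help would be only partial.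

For the energies, the level is ωB97M-V/def2-TZVP//B3LYP-D3(BJ)/def2-SVP in the gas phase and the energies are given in electronic energy, unless something else is named; a barrier is counted from the minimum at the reactant end of the path. On the order of the two members, the blind forecast that the formyl member would have the lower barrier holds: the barrier in electronic energy above the minimum at the reactant end of the path at ωB97M-V/def2-TZVP//B3LYP-D3(BJ)/def2-SVP in the gas phase for the hydroxy member, 47.0 kcal/mol, is higher than that for the formyl member, 41.9 kcal/mol. Set side by side, the barrier in electronic energy above the minimum at the reactant end of the path at ωB97M-V/def2-TZVP//B3LYP-D3(BJ)/def2-SVP in the gas phase of the formyl member lies 5.1 kcal/mol below that of the hydroxy member. As to the size of that difference, the blind forecast of 3.0 kcal/mol for the gap by which the formyl member would lie below the other, both barriers taken in electronic energy above the minimum at the reactant end of the path at ωB97M-V/def2-TZVP//B3LYP-D3(BJ)/def2-SVP in the gas phase, came out 2.1 kcal/mol too small.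

The two saddle points can now be inspected; by bond order is meant the Wiberg bond order in the IAO basis, by charge the IAO charge, at B3LYP-D3(BJ)/def2-SVP. In the calculation, the transition state is central in both members, and the two members are about the same in the mean share of their change in bond order that the three forming and breaking bonds have made and the charge on C1, all at the transition state. The substituent stands on C2. The bond to ask about next is C4-C2, and here C4-C2 and O7-H7 are about equally far along at the transition state of the hydroxy member. For the hydrogen in flight, at the transition state of the hydroxy member, O7-H7 and C1-H7 are about equally far along. How evenly the bonds change is a separate matter: the synchronicity at the transition state of the formyl member, 0.90, is smaller than that at the transition state of the hydroxy member, 0.96.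

The charges on the reacting atoms come next, beginning with the substituted carbon, where the charge on C2 at the transition state of the formyl member, -0.24 e, is more negative than that at the transition state of the hydroxy member, 0.04 e. On the oxygen that releases H7, the charge on O7 at the transition state of the hydroxy member, -0.45 e, is more negative than that at the transition state of the formyl member, -0.42 e. The end of the step is also computed: the reaction energy in electronic energy between the minima at the two ends of the path at ωB97M-V/def2-TZVP//B3LYP-D3(BJ)/def2-SVP in the gas phase for the hydroxy member, 15.5 kcal/mol, is higher than that for the formyl member, 9.4 kcal/mol. Which charge on the departing methylene carbon goes with which barrier?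

In this pair the lower barrier in electronic energy above the minimum at the reactant end of the path at ωB97M-V/def2-TZVP//B3LYP-D3(BJ)/def2-SVP in the gas phase goes with the more positive charge on C4 at the transition state.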